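Notes to self on this pair. In `C[C@@:4]12CC[C@@H:8]([N:7]=[N:6]1)[N:1]=[N:2]2>>C[C:4]1=[N:6][N:7]=[CH:8]CC1.[N:1]#[N:2]`, C4 carries a methyl group and C8 carries a hydrogen, and both are bridgeheads of a cage held by two azo bridges and a two-carbon chain. C4-N2 and N1-C8 break, and N1 and N2 leave as dinitrogen. C4-N6 rises to a double bond, C8-N7 rises to a double bond, N1-N2 rises to a triple bond and N7-N6 drops to a single bond. What remains is the six-membered ring `CC1=NN=CCC1`.

The isopropoxy member, `CC(C)O[C@H]1C[C@:4]2(C)[N:6]=[N:7][C@H:8]1[N:1]=[N:2]2`, has the same cage and the same methyl group on C4. Its one change is an isopropoxy group on the ring carbon next to C8, where the hydrogen member has a hydrogen. That ring carbon keeps all its bonds as drawn, so the change sits next to a reacting atom and on none.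

The forecaster expected two small effects from this group. It reasoned that the group would be pressed against the azo bridge in the rigid cage and that this would ease as the cage flattened. The forecaster mistakenly argued that a lone pair on oxygen would give the partly unbound C8 a little extra stabilization, although the saturated carbon between the oxygen and C8 rules out conjugation. Inductive withdrawal by oxygen should matter little because the transition state should carry scarcely any charge. The forecaster concluded that the isopropoxy member would have the lower barrier, and it guessed a figure for the gap.

What follows is electronic energy at ωB97M-V/def2-TZVP on geometries from B3LYP-D3(BJ)/def2-SVP in the gas phase wherever nothing else is named, with each barrier counted from the reactant at its lowest located minimum. On the ordering of the pair, the blind forecast that the isopropoxy member would have the lower barrier does not hold: the barrier in electronic energy above the reactant at its lowest located minimum at ωB97M-V/def2-TZVP//B3LYP-D3(BJ)/def2-SVP in the gas phase for the isopropoxy member, 14.0 kcal/mol, is higher than that for the hydrogen member, 12.9 kcal/mol. The blind forecast of 1.5 kcal/mol for the gap by which the isopropoxy member would lie below the other, both barriers taken in electronic energy above the reactant at its lowest located minimum at ωB97M-V/def2-TZVP//B3LYP-D3(BJ)/def2-SVP in the gas phase, came out 2.6 kcal/mol too large. Directly between the two members, the barrier in electronic energy above the reactant at its lowest located minimum at ωB97M-V/def2-TZVP//B3LYP-D3(BJ)/def2-SVP in the gas phase of the isopropoxy member lies 1.1 kcal/mol above that of the hydrogen member.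

Now the transition states. Bond orders are Wiberg bond orders in the IAO basis, at B3LYP-D3(BJ)/def2-SVP. The group stands one atom from C8. The bond to look at is therefore N1-C8, with C4-N2 as its partner at the other bridgehead. In the optimised structure, C4-N2 at the transition state of the isopropoxy member, 1.83 Å, is longer than N1-C8, 1.78 Å. As for progress, C4-N2 and N1-C8 are about equally far along at the transition state of the isopropoxy member, and C4-N2 and N1-C8 are about equally far along at the transition state of the hydrogen member. Set side by side, the two members are about the same in the C4-N2 distance, the N1-C8 distance, the mean share of their change in bond order that the two breaking bonds have made and the synchronicity, all at the transition state. Placed along the path, the transition state is central in both members. At the far end of the step, the reaction energy in electronic energy between the separate, relaxed molecules of the two sides at ωB97M-V/def2-TZVP//B3LYP-D3(BJ)/def2-SVP in the gas phase for the hydrogen member, -35.4 kcal/mol, and that for the isopropoxy member, -35.5 kcal/mol, are about the same. Last, for my own reference, the barrier in electronic energy above the reactant at its lowest located minimum at B3LYP-D3(BJ)/def2-SVP in the gas phase for the hydrogen member, 9.8 kcal/mol, is lower than that for the isopropoxy member, 11.2 kcal/mol.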